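Start with what you can read straight off the drawings. Take the azide `COC(=O)[N:7]=[N+:4]=[N-:9]`. N7 carries the ester group, N4 sits in the middle of the nitrogen chain, and N9 stands at the free end, bonded to N4 alone. Now take the alkene `CNC(=O)[CH:6]=[CH2:3]`. C6 carries the amide group, and C3 is a plain methylene end.

What can these two molecules do with each other? Each end of the nitrogen chain can bond to one alkene carbon, and two bonds form. There are two ways to pair the ends. One is the substituted carbon at terminal nitrogen path, drawn as `COC(=O)[N:7]=[N+:4]=[N-:9].CNC(=O)[CH:6]=[CH2:3]>>CNC(=O)[C@@H:6]1[N:9]=[N:4][N:7](C(=O)OC)[CH2:3]1`. Here N7-C3 forms and N9-C6 forms, and the product is `CNC(=O)[C@H]1CN(C(=O)OC)N=N1`. The other is the substituted carbon at substituted nitrogen path, drawn as `COC(=O)[N:7]=[N+:4]=[N-:9].CNC(=O)[CH:6]=[CH2:3]>>CNC(=O)[C@@H:6]1[N:7](C(=O)OC)[N:4]=[N:9][CH2:3]1`. Here N7-C6 forms and N9-C3 forms, and the product is `CNC(=O)[C@H:6]1[CH2:3][N:9]=[N:4][N:7]1C(=O)OC`. Each product holds a ring of five atoms. On each path C3-C6 drops to a single bond, and N7-N4 drops to a single bond as well.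

Which pairing would you pick from the structures alone? The forecaster thought that the electronic preference would be weak for this pair. The forecaster mistook N9 for the nucleophilic end, which in an azide is the substituted nitrogen, here N7. It reasoned that C3 would be the reactive end of the alkene. The forecaster argued that forming N7-C6 would bring the ester group and the amide group into direct proximity. The forecaster expected that the substituted carbon at terminal nitrogen path would have the lower barrier.

The level is ωB97M-V/def2-TZVP//B3LYP-D3(BJ)/def2-SVP in the gas phase, the energies are given in electronic energy and a barrier is counted from the separated molecules, unless something else is named. The blind forecast that the substituted carbon at terminal nitrogen path would have the lower barrier does not hold: the barrier in electronic energy above the separated molecules at ωB97M-V/def2-TZVP//B3LYP-D3(BJ)/def2-SVP in the gas phase on the substituted carbon at terminal nitrogen path, 17.6 kcal/mol, and that on the substituted carbon at substituted nitrogen path, 17.4 kcal/mol, are about the same.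

Now follow the two paths to their saddle points. On each path the reacting atoms form a ring of five atoms at the transition state. The shape is s-cis on each path: the non-reacting carbonyl group on C6 has its oxygen on the same side of its bond to C6 as the double bond to C3. By bond order is meant the Wiberg bond order in the IAO basis, by charge the IAO charge, at B3LYP-D3(BJ)/def2-SVP. How far along the path do these saddle points stand? The transition state is early in both paths.

Where does that leave the two barriers? The barrier in electronic energy above the separated molecules at ωB97M-V/def2-TZVP//B3LYP-D3(BJ)/def2-SVP in the gas phase of the substituted carbon at substituted nitrogen path and that of the substituted carbon at terminal nitrogen path lie 0.2 kcal/mol apart, which counts as about the same. The substituted carbon at substituted nitrogen path and the substituted carbon at terminal nitrogen path lie too close to name a winner.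

What, then, do the two transition states have in common, and where do they part? The two paths are about the same in the mean share of their change in bond order that the two forming bonds have made and the charge on N9, all at the transition state. Now turn to the new bonds. N7-C3 and N9-C6 are about equally far along at the transition state of the substituted carbon at terminal nitrogen path. Set the paths side by side, and the synchronicity at the transition state of the substituted carbon at substituted nitrogen path, 0.86, is smaller than that at the transition state of the substituted carbon at terminal nitrogen path, 0.94.

Next, look at the atoms that are joining up. For the nitrogen that carries the ester group, the charge on N7 at the transition state of the substituted carbon at terminal nitrogen path, -0.20 e, is more positive than that at the transition state of the substituted carbon at substituted nitrogen path, -0.23 e. At the carbon that carries the amide group, the calculation has C6 with a charge of -0.22 e at the transition state of the substituted carbon at terminal nitrogen path, beside C6 with a charge of -0.12 e at the transition state of the substituted carbon at substituted nitrogen path. At the methylene end you find C3 with a charge of -0.19 e at the transition state of the substituted carbon at terminal nitrogen path, beside C3 with a charge of -0.26 e at the transition state of the substituted carbon at substituted nitrogen path.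

And what about the two products? The reaction energy in electronic energy between the separate, relaxed molecules of the two sides at ωB97M-V/def2-TZVP//B3LYP-D3(BJ)/def2-SVP in the gas phase on the substituted carbon at terminal nitrogen path, -32.6 kcal/mol, is higher than that on the substituted carbon at substituted nitrogen path, -33.8 kcal/mol.

One last question for you: how far does the gap between the barriers hang on the level? The barrier in electronic energy above the separated molecules at B3LYP-D3(BJ)/def2-SVP in the gas phase on the substituted carbon at substituted nitrogen path, 9.0 kcal/mol, is lower than that on the substituted carbon at terminal nitrogen path, 10.6 kcal/mol.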